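`CC(=O)[N-:3]/[N+:7](C)=[N:9]/C(F)F.N#CC[C:1]#[CH:4]`

Notes to self, one saddle point: the ring in which the bonds change has five atoms at the saddle point, N3, N7, N9, C4 and C1, in this reaction: `CC(=O)[N-:3]/[N+:7](C)=[N:9]/C(F)F.N#CC[C:1]#[CH:4]>>CC(=O)[N:3]1[N:7](C)[N:9](C(F)F)[CH:4]=[C:1]1CC#N`.

As drawn, from left to right, this step is a 1,3-dipolar cycloaddition of an azimine to an alkyne.

Reading the left side: N3 bears the acetyl group and the formal negative charge, N7 bears a methyl group and the formal positive charge, and N9, double-bonded to N7, bears the difluoromethyl group. In the alkyne, C4 is the terminal carbon with its hydrogen, and C1 carries the cyanomethyl group. Two bonds form, N9-C4 and N3-C1. N9-N7 drops to a single bond. C4-C1 is drawn triple on the left and double on the right.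

The saddle point and the minima on both sides were optimised at B3LYP-D3(BJ)/def2-SVP, and every other level here is a single point on those geometries. How high is the barrier for these structures? What does each other level give for this same saddle point? How far does each stand from the first number? And what are the reaction energies?

Convention from here on: unless something else is named, barriers are counted from the separated molecules and given in electronic energy, in the gas phase, at B3LYP-D3(BJ)/def2-SVP.

The starting number for this step is a barrier that comes to 4.0 kcal/mol in electronic energy above the separated molecules at B3LYP-D3(BJ)/def2-SVP in the gas phase. Order for these notes: level names grouped by functional, basis sets in turn. The first single point on these structures gives a barrier that comes to 9.8 kcal/mol in electronic energy above the separated molecules at B3LYP-D3(BJ)/def2-TZVP//B3LYP-D3(BJ)/def2-SVP in the gas phase. The next entry for this saddle point is a barrier that comes to 5.5 kcal/mol in electronic energy above the separated molecules at M06-2X/6-31G(d)//B3LYP-D3(BJ)/def2-SVP in the gas phase. Then comes a barrier that comes to 10.9 kcal/mol in electronic energy above the separated molecules at M06-2X/def2-TZVP//B3LYP-D3(BJ)/def2-SVP in the gas phase. The last entry is a barrier that comes to 8.0 kcal/mol in electronic energy above the separated molecules at PBE0-D3(BJ)/def2-TZVP//B3LYP-D3(BJ)/def2-SVP in the gas phase.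

Now the product side, in the same order. The step as drawn starts from a -70.9 kcal/mol reaction energy in electronic energy between the separate, relaxed molecules of the two sides at B3LYP-D3(BJ)/def2-SVP in the gas phase. The first single point has a -61.0 kcal/mol reaction energy in electronic energy between the separate, relaxed molecules of the two sides at B3LYP-D3(BJ)/def2-TZVP//B3LYP-D3(BJ)/def2-SVP in the gas phase. Next stands a -75.3 kcal/mol reaction energy in electronic energy between the separate, relaxed molecules of the two sides at M06-2X/6-31G(d)//B3LYP-D3(BJ)/def2-SVP in the gas phase. After that comes a -67.7 kcal/mol reaction energy in electronic energy between the separate, relaxed molecules of the two sides at M06-2X/def2-TZVP//B3LYP-D3(BJ)/def2-SVP in the gas phase. The last entry is a -71.3 kcal/mol reaction energy in electronic energy between the separate, relaxed molecules of the two sides at PBE0-D3(BJ)/def2-TZVP//B3LYP-D3(BJ)/def2-SVP in the gas phase.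

Back to the barrier, for the shifts from the starting number.

First shift: set against B3LYP-D3(BJ)/def2-SVP, B3LYP-D3(BJ)/def2-TZVP//B3LYP-D3(BJ)/def2-SVP raises the barrier, counted from the separated molecules, by 5.8 kcal/mol; both barriers are in electronic energy in the gas phase. Second shift: set against B3LYP-D3(BJ)/def2-SVP, M06-2X/6-31G(d)//B3LYP-D3(BJ)/def2-SVP raises the barrier, counted from the separated molecules, by 1.5 kcal/mol; both barriers are in electronic energy in the gas phase. Third shift: set against B3LYP-D3(BJ)/def2-SVP, M06-2X/def2-TZVP//B3LYP-D3(BJ)/def2-SVP raises the barrier, counted from the separated molecules, by 6.9 kcal/mol; both barriers are in electronic energy in the gas phase. Fourth shift: set against B3LYP-D3(BJ)/def2-SVP, PBE0-D3(BJ)/def2-TZVP//B3LYP-D3(BJ)/def2-SVP raises the barrier, counted from the separated molecules, by 4.0 kcal/mol; both barriers are in electronic energy in the gas phase.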